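`CC(=O)[C:4]1=[CH:5][S:1][C:8](C)(C)[CH:9]=[CH:6]1`

An acetyl group sits on C4, two methyl groups sit on C8, and C5, C6 and C9 each carry one hydrogen in the reaction drawn as `CC(=O)[C:4]1=[CH:5][S:1][C:8](C)(C)[CH:9]=[CH:6]1>>CC(=O)/[C:4]([CH:5]=[S:1])=[CH:6]/[CH:9]=[C:8](C)C`. The step drawn here, read from left to right, is a six-electron ring opening of a 2H-thiopyran, in which the bond from sulfur to the saturated ring carbon breaks, to an open-chain thiocarbonyl compound with a cis middle double bond. The molecule on the left is a ring of six atoms, five carbons and one sulfur. Within it, S1 is joined to C5 and to C8, C8 is joined to C9, and the two ring double bonds, C4-C5 and C9-C6, are linked through the single bond C6-C4. C8 carries no hydrogen: its four neighbours are S1, C9 and the two methyl carbons. The molecule on the right is an open chain with S1 at one end and C8 at the other, and the acetyl group forms a branch at C4. In this chain S1 is bound to C5 alone. S1-C8 breaks, the one bond drawn as lost, and no pair of atoms unbonded on the left is joined on the right. S1-C5 rises to a double bond, C8-C9 rises to a double bond and C6-C4 rises to a double bond, while C4-C5 drops to a single bond and C9-C6 drops to a single bond. The geometries come from B3LYP-D3(BJ)/def2-SVP and stay the same at both levels; reaction energies are differences between the reactant and the product, each at its lowest located minimum; the comparison is of electronic energies in the gas phase. From B3LYP/def2-SVP to B3LYP-D3(BJ)/def2-SVP this step's reaction energy goes from 12.3 kcal/mol to 15.8 kcal/mol; the shift is +3.5 kcal/mol. Over 290 counted steps of this class, the same change of level shifts the reaction energy by +2.7 kcal/mol in the median, by +1.4 kcal/mol to +4.0 kcal/mol in eight of ten; among those counted, this step lies inside that span. For a further step of this class, the class's rule gives that step's reaction energy at B3LYP-D3(BJ)/def2-SVP as the one at B3LYP/def2-SVP plus 2.7 kcal/mol, with a margin of 1.3 kcal/mol, as far as that span reaches from the median; such a margin covers the move from one level to the other and says nothing of the error left at the second. For this step the rule yields 12.3 kcal/mol plus 2.7 kcal/mol, that is 15.0 kcal/mol; the value computed at B3LYP-D3(BJ)/def2-SVP is 15.8 kcal/mol, 0.8 kcal/mol away, inside the margin.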